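Start with what sits on the reacting atoms in `Clc1ccc([C:7]#[N+:2][S-:9])cc1.C[C:6]#[C:1]Br>>C[c:6]1[c:7](-c2ccc(Cl)cc2)[n:2][s:9][c:1]1Br`. C7 carries the chlorophenyl ring and is joined to N2, which leads on to the terminal sulfur S9. On the alkyne, C1 bears the bromine and C6 bears the methyl group. Two new bonds must form, C7-C6 and S9-C1. The drawn product has a five-membered ring.

The step drawn here, read from left to right, is a 1,3-dipolar cycloaddition of a nitrile sulfide to an alkyne.

The forecaster reasoned that the dipole sat high in energy because its sulfur-nitrogen link was weak. It reasoned that such a fragile dipole should react readily. The forecaster argued that the bromine on C1 polarised the alkyne toward the sulfur end. The forecaster reasoned that two pi bonds would give way to two sigma bonds, and that the weak dipole would be used up. That should make the step run downhill.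

Energies are given in electronic energy at ωB97M-V/def2-TZVP//B3LYP-D3(BJ)/def2-SVP in the gas phase, unless something else is named, and a barrier is counted from the separated molecules. In the calculation, the saddle point stands at a barrier of 14.5 kcal/mol in electronic energy above the separated molecules at ωB97M-V/def2-TZVP//B3LYP-D3(BJ)/def2-SVP in the gas phase. For the height of the climb, the blind forecast of 12.0 kcal/mol for the barrier in electronic energy above the separated molecules at ωB97M-V/def2-TZVP//B3LYP-D3(BJ)/def2-SVP in the gas phase was 2.5 kcal/mol too low.

Zero-point energy brings a barrier of 15.0 kcal/mol in electronic energy with zero-point energy above the separated molecules at ωB97M-V/def2-TZVP//B3LYP-D3(BJ)/def2-SVP in the gas phase. The enthalpy figure is a barrier of 14.9 kcal/mol in enthalpy above the separated molecules at ωB97M-V/def2-TZVP//B3LYP-D3(BJ)/def2-SVP in the gas phase. Free energy comes next, at a barrier of 25.8 kcal/mol in free energy (harmonic, 1 atm) above the separated molecules at ωB97M-V/def2-TZVP//B3LYP-D3(BJ)/def2-SVP in the gas phase. A different treatment of the low modes gives a barrier of 26.9 kcal/mol in free energy (low modes after Grimme, 1 atm) above the separated molecules at ωB97M-V/def2-TZVP//B3LYP-D3(BJ)/def2-SVP in the gas phase. The standard state of a dissolved species is the fixed reference concentration at which its free energy is quoted. Switching the standard state gives a barrier of 23.9 kcal/mol in free energy (harmonic, 1 M) above the separated molecules at ωB97M-V/def2-TZVP//B3LYP-D3(BJ)/def2-SVP in the gas phase. The low-mode version of that switch gives a barrier of 25.0 kcal/mol in free energy (low modes after Grimme, 1 M) above the separated molecules at ωB97M-V/def2-TZVP//B3LYP-D3(BJ)/def2-SVP in the gas phase.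

Now keep the structures and swap the method. On the geometries optimised at B3LYP-D3(BJ)/def2-SVP, the saddle point's and those of the minima on both sides, the barrier in electronic energy above the separated molecules in the gas phase comes to 11.0 kcal/mol at B3LYP-D3(BJ)/def2-SVP, 13.0 kcal/mol at B3LYP-D3(BJ)/def2-TZVP, 11.0 kcal/mol at PBE0-D3(BJ)/def2-SVP, 12.7 kcal/mol at PBE0-D3(BJ)/def2-TZVP and 14.5 kcal/mol at ωB97M-V/def2-TZVP. Taking the comparisons one at a time, in electronic energy in the gas phase, the change from B3LYP-D3(BJ)/def2-SVP to B3LYP-D3(BJ)/def2-TZVP//B3LYP-D3(BJ)/def2-SVP raises the barrier, counted from the separated molecules, by 1.9 kcal/mol. Next, in electronic energy in the gas phase, the change from B3LYP-D3(BJ)/def2-SVP to PBE0-D3(BJ)/def2-SVP//B3LYP-D3(BJ)/def2-SVP moves the barrier, counted from the separated molecules, by 0.0 kcal/mol, which counts as about the same. Then, in electronic energy in the gas phase, the change from B3LYP-D3(BJ)/def2-SVP to PBE0-D3(BJ)/def2-TZVP//B3LYP-D3(BJ)/def2-SVP raises the barrier, counted from the separated molecules, by 1.6 kcal/mol.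

Solvent comes last. With a continuum around the molecules, going from the gas phase to a conductor-like polarizable continuum model of acetonitrile at B3LYP-D3(BJ)/def2-SVP, in electronic energy, raises the barrier, counted from the separated molecules, by 1.7 kcal/mol. Next to that, going from the gas phase to the SMD (solvation model based on density) continuum model of acetonitrile at B3LYP-D3(BJ)/def2-SVP, in electronic energy, raises the barrier, counted from the separated molecules, by 2.1 kcal/mol. With the other solvent, going from the gas phase to a conductor-like polarizable continuum model of toluene at B3LYP-D3(BJ)/def2-SVP, in electronic energy, moves the barrier, counted from the separated molecules, by 0.9 kcal/mol, which counts as about the same. Finally, going from the gas phase to the SMD (solvation model based on density) continuum model of toluene at B3LYP-D3(BJ)/def2-SVP, in electronic energy, raises the barrier, counted from the separated molecules, by 2.0 kcal/mol.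

The step ends with a reaction energy of -72.6 kcal/mol in electronic energy between the minima at the two ends of the path at B3LYP-D3(BJ)/def2-SVP in the gas phase. The path carries a reaction energy of -82.3 kcal/mol in electronic energy between the minima at the two ends of the path at ωB97M-V/def2-TZVP//B3LYP-D3(BJ)/def2-SVP in the gas phase. The product side stands at a reaction energy of -87.8 kcal/mol in electronic energy between the separate, relaxed molecules of the two sides at ωB97M-V/def2-TZVP//B3LYP-D3(BJ)/def2-SVP in the gas phase. The blind forecast of -68.0 kcal/mol for the reaction energy in electronic energy between the separate, relaxed molecules of the two sides at ωB97M-V/def2-TZVP//B3LYP-D3(BJ)/def2-SVP in the gas phase was 19.8 kcal/mol too high.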